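`COc1ccc([CH:1]=[N+:6]=[N-:3])cc1.Cl[C:5]#[CH:4]`

Five atoms make up the ring in which the bonds change: C1, N6 and N3 of the diazo compound `COc1ccc([CH:1]=[N+:6]=[N-:3])cc1`, and C4 and C5 of the alkyne. C1 carries the methoxyphenyl ring and one hydrogen. N6 is the middle nitrogen, with the formal positive charge, and N3 is the end nitrogen, with the formal negative charge. C4 is the alkyne carbon that bears hydrogen. Two new bonds close the ring: C1-C4 forms at one end and N3-C5 forms at the other. In the same step C1-N6 drops to a single bond, and the triple bond C4-C5 ends up as a double bond.

Two alkynes go into this reaction: `[CH:4]#[C:5]Cl` in the chloro member and `[CH:4]#[C:5]C` in the methyl member. The diazo compound is the same in both. The one thing that varies is the group on C5, chlorine or methyl. That group sits directly on a reacting atom, one that takes on the new bond N3-C5. Its neighbour C4 takes on the other new bond, C1-C4.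

What does replacing methyl with chlorine do to the barrier? Unless something else is named, an energy here is an electronic energy at ωB97M-V/def2-TZVP on geometries from B3LYP-D3(BJ)/def2-SVP in the gas phase, and a barrier is counted from the separated molecules. In the calculation, going from the methyl member to the chloro member lowers the barrier in electronic energy above the separated molecules at ωB97M-V/def2-TZVP//B3LYP-D3(BJ)/def2-SVP in the gas phase by 1.7 kcal/mol, from 16.9 kcal/mol to 15.2 kcal/mol.

Now the two transition states, one bond at a time. Bond orders are Wiberg bond orders in the IAO basis, at B3LYP-D3(BJ)/def2-SVP. The next bond to ask about is N3-C5, which closes on the carbon that carries the group. How much of its change in bond order has it made in each member? Then comes C1-C4, one atom along in the ring: how far has that bond come in each? And how evenly do the two new bonds share the work? Side by side, the two members are about the same in the mean share of their change in bond order that the two forming bonds have made, the share of its change in bond order that C1-C4 has made, the share of its change in bond order that N3-C5 has made and the synchronicity, all at the transition state. As for the place of the saddle point on the path, the transition state is early in both members.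

Then the other end of the step, the rings `COc1ccc([C@H:1]2[CH:4]=[C:5](Cl)[N:3]=[N:6]2)cc1` and `COc1ccc([C@@H:1]2[CH:4]=[C:5](C)[N:3]=[N:6]2)cc1`. In both, the group still sits on C5, now a ring carbon joined to N3 and C4. Where the step ends, the reaction energy in electronic energy between the separate, relaxed molecules of the two sides at ωB97M-V/def2-TZVP//B3LYP-D3(BJ)/def2-SVP in the gas phase for the chloro member, -59.4 kcal/mol, is lower than that for the methyl member, -53.6 kcal/mol. Beside these stands the pair of barriers from the geometry calculation itself: the barrier in electronic energy above the separated molecules at B3LYP-D3(BJ)/def2-SVP in the gas phase for the chloro member, 12.3 kcal/mol, is lower than that for the methyl member, 13.5 kcal/mol.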